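`FC(F)(F)[C:4]1=[C:6](C(F)(F)F)[C@@:2]2(C3OCCO3)O[C@@H:9]1[CH:8]=[CH:5]2>>FC(F)(F)[c:4]1[c:6](C(F)(F)F)[c:2](C2OCCO2)o[cH:9]1.[CH:5]#[CH:8]`

`Fc1cccc([C@:2]23O[C@H:9]([CH:8]=[CH:5]2)[C:4](C(F)(F)F)=[C:6]3C(F)(F)F)c1>>Fc1cccc(-[c:2]2o[cH:9][c:4](C(F)(F)F)[c:6]2C(F)(F)F)c1.[CH:5]#[CH:8]`

Read from left to right, both reactions drawn here are of one class: each is a retro-Diels-Alder loss of an alkyne from a 7-oxanorbornadiene to a furan.

Same core in the 1,3-dioxolan-2-yl member and the 3-fluorophenyl member, atom for atom. C2 and C9 are the two bridgeheads, and three bridges join them: the ring oxygen; the alkene pair C6 and C4, with a trifluoromethyl group on each carbon; and the alkene pair C5 and C8, with a hydrogen on each carbon. C9 also carries a hydrogen.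

Two bonds break in both members, C2-C5 and C9-C8, and the drawing has no bond forming between atoms that were apart. The rest is reorganisation of the double bonds. C6-C4 drops to a single bond. C2-C6 rises to a double bond, and so does C4-C9. C8-C5 goes from the double bond of the bridge to a triple bond. The bridging oxygen stays bonded to C2 and C9.

The one changed group sits directly on C2, an atom of the breaking bond C2-C5, and next to C6. In the 1,3-dioxolan-2-yl member it is a saturated five-membered ring with two oxygens, attached through the carbon between them. In the 3-fluorophenyl member it is a benzene ring with fluorine meta to the point of attachment.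

C5 and C8 leave as acetylene, the same product for both members. What remains is a furan with its oxygen between C2 and C9, trifluoromethyl groups on C4 and C6, and the changed group on C2.

Which barrier is the lower is said only for gaps over 1.0 kcal/mol; the zero of both barriers is the reactant at its lowest located minimum; both kinds of energy are computed on one set of geometries, optimised at B3LYP-D3(BJ)/def2-SVP, with the harmonic frequencies from there; all barriers here come from one level, B3LYP-D3(BJ)/def2-SVP, in the gas phase; 298.15 K and 1 atm, ideal gas, are the conditions of the free energies.

In electronic energy, the 1,3-dioxolan-2-yl member has a barrier of 37.1 kcal/mol and the 3-fluorophenyl member one of 34.0 kcal/mol; the 3-fluorophenyl member's is the lower by 3.1 kcal/mol.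

The barriers in free energy are 32.6 kcal/mol for the 1,3-dioxolan-2-yl member and 31.3 kcal/mol for the 3-fluorophenyl member: the two lie 1.3 kcal/mol apart, and the 3-fluorophenyl member has the lower barrier.

The 1,3-dioxolan-2-yl member's barrier moves by -4.5 kcal/mol from electronic energy to free energy, the 3-fluorophenyl member's by -2.7 kcal/mol; the 3-fluorophenyl member's barrier less the 1,3-dioxolan-2-yl member's makes a gap of -3.1 kcal/mol before the change and of -1.3 kcal/mol after, a move of 1.8 kcal/mol.

With 202 pairs of 157 reactions of this class counted, barriers move by 3.7 kcal/mol in the median, gaps by 0.2 kcal/mol, each taken without its sign; in eight of ten pairs the gap moves by 0.5 kcal/mol at most; counted over the 95 pairs whose gap is called in electronic energy: the same order in free energy in 82, the other order in none, too close to call in 13; the count takes in this pair too.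

Turning to a further pair of the class, the gap in electronic energy carries over to free energy as it is, within 0.5 kcal/mol in eight cases of ten; a barrier by itself moves by 3.7 kcal/mol in the median, at least twice as far as a gap (0.2 kcal/mol); the 0.5 kcal/mol comes from the spread of the gaps' moves and says nothing of the error of the harmonic treatment.

This pair's own move of the gap, 1.8 kcal/mol, lies beyond the 0.5 kcal/mol that covers eight cases of ten; the pair's order holds: the 3-fluorophenyl member has the lower barrier in electronic energy and in free energy.

How often such an estimate holds was counted on some computed cases of the class; for further cases it may hold less often.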